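The forecaster thought at once of a ring contraction tied to the loss of molecular hydrogen, and we can put the drawing on the board beside that thought: `O[C@H]1[CH2:3][C@@H:6]([OH:5])[CH2:4]1>>[H][H].O[C@H]1[C@H:3]([CH:6]=[O:5])[CH2:4]1`. The reactant is `O[C@H]1[CH2:3][C@@H:6]([OH:5])[CH2:4]1`, a four-membered carbon ring that carries two hydroxyl groups. What anyone reads off the drawing is this. C3-H3 breaks and O5-H5 breaks, and the two hydrogens are joined as H3-H5 forms. In the ring, C6-C4 breaks and C3-C4 forms, so the four-membered ring of the reactant stands against a three-membered ring in the product `[O:5]=[CH:6][C@@H:3]1[CH2:4][C@H]1O`, with C6 outside that ring as an aldehyde carbon. The reacting atoms form a ring of six atoms at the saddle point.

Now the reasoning toward the guesses. The forecaster pictured a highly ordered cyclic array, in which the two hydrogens would approach one another while C4 would be handed from C6 to C3. The forecaster judged that the groups at hand would give little help. It reasoned that the second hydroxyl group should be too remote from the forming hydrogen molecule to do more than polarise the ring slightly. The forecaster argued that the growing carbonyl character at O5 would be the only real driving force, and that nothing would stabilise the charge separation between a hydride-like hydrogen on C3 and a proton-like hydrogen on O5. The forecaster concluded that the barrier should therefore lie above those of ordinary pericyclic steps. On geometry, the forecaster reasoned that C3 and C4 would be near neighbours in the ring from the beginning and should have drawn closer at the saddle point. It expected the bond from C3 to H3 to be stretched noticeably but not broken. Weighing the energy of the step against the partial progress of the forming bond, the forecaster expected a transition state of central character.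

Let us set the calculation beside that.

Bond orders (Wiberg, IAO basis) and IAO charges are ours, at B3LYP-D3(BJ)/def2-SVP on the geometries of the data set of Grambow, Pattanaik and Green, as is any energy named at that level. The saddle point and the energies at B97-D3/def2-mSVP are that set's own: electronic energies with zero-point energy in the gas phase, each side as the set optimised it, the molecules of a side together as one complex. The set checked that the motion of the imaginary mode fits the bonds that change, and it reports no path followed down from the saddle point.

We begin with the geometry of the saddle point, where the calculation gives 0.93 Å for H3-H5 and 1.93 Å for C3-C4 and 1.70 Å for C3-H3 and 1.66 Å for C6-C4 and 1.44 Å for O5-H5 at the transition state. For reference, the calculation has C3-H3 at 1.10 Å in the reactant, C6-C4 at 1.54 Å and O5-H5 at 0.98 Å. On the other side of the board we write H3-H5 at 0.75 Å in the products' complex and C3-C4 at 1.54 Å.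

How far has each bond come? For the hydrogen part of the six-membered array: C3-H3 has made 64% of its change in bond order at the transition state, and O5-H5 has made 59% of its change in bond order. For the new hydrogen molecule: H3-H5 has made 54% of its change in bond order. For the carbon skeleton: C3-C4 has made 24% of its change in bond order, and C6-C4 has made 23% of its change in bond order. Comparing across the two parts: C3-H3 is further along than C3-C4 at the transition state, and at the transition state, O5-H5 is further along than C6-C4. Within the skeleton, at the transition state, C3-C4 and C6-C4 are about equally far along. The carbonyl in the making appears as C6-O5 with a bond order of 1.23 at the transition state. Over all of them, the several forming and breaking bonds have made 45% of their change in bond order on average, and the calculation gives a synchronicity of 0.76 at the transition state.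

What about the charges on the two hydrogens that the forecaster worried about? The calculation has H3 with a charge of 0.12 e in the reactant and H5 with a charge of 0.34 e. At the saddle point it has H3 with a charge of -0.08 e at the transition state and H5 with a charge of 0.13 e.

Then the energies. The calculation gives a barrier of 85.3 kcal/mol above the reactant. For the step as a whole it gives a 10.3 kcal/mol reaction energy. For the back reaction we write a 75.0 kcal/mol reverse barrier above the products' complex.

Now we go down the board item by item. On the height: the blind forecast of 82.0 kcal/mol for the barrier lies 3.3 kcal/mol under the calculated value. On the closing carbon-carbon distance: the blind forecast of 1.95 Å for C3-C4 at the transition state is 0.02 Å longer than the calculated value and counts as a hit. On the carbon-hydrogen distance: the forecast of 1.35 Å for C3-H3 is 0.35 Å shorter than the calculated value. On the character of the saddle point: the blind forecast that the transition state would be central holds: this is a central transition state.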